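Study note on this reaction: `c1c(-n2c3CCCCc3nc2)ccc(c1)-c1cc[c:5]([O-:9])nn1.[Br:8][CH2:2]C=C>>C1CCCc2c1n(cn2)-c1ccc(-c2nn[c:5](cc2)[O:9][CH2:2]C=C)cc1.[Br-:8]`.

The forecaster thought at once of O9 attacking C2 from the backside and Br8 leaving from the opposite side.

The drawing shows O9 with a formal negative charge, bonded to C5 of a six-membered ring that holds two adjacent nitrogens. In the allyl bromide, Br8 sits on C2, next to the vinyl group. O9-C2 forms and C2-Br8 breaks, and in the products O9 is bonded to both C5 and C2, with bromide as a separate anion.

The forecaster reasoned that the vinyl group would overlap with the orbital developing at C2 and would lower the barrier. It also reasoned that the charge of the substrate would be shared between O9, the adjacent ring nitrogen and the ring, and that such a nucleophile would be weaker than a localised oxygen anion. The forecaster argued that part of the attraction between the two partners would be lost as charge moved toward the departing bromide. It concluded that the barrier should sit above that of a localised anion, and that allylic help and a good leaving group should keep it down. The forecaster pictured a fairly central transition state with C2-Br8 clearly stretched. It expected O9-C2 to remain long compared with the final bond.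

Now the calculation.

What happens here is a substitution of halide by an aryloxide.

Both geometries and energies rest on the neural network potential OrbMol v2.

Note for later: barriers start from the two partners' complex, in gas-phase electronic energy, unless noted.

The climb comes out as a barrier of 13.3 kcal/mol. The barrier rests on a single initial conformer.

The blind guess of 13.0 kcal/mol for the barrier ended up 0.3 kcal/mol too low.

For the structure itself, GFN2-xTB yielded the Wiberg bond orders and the charges.

Bond by bond, the saddle point has O9-C2 with a bond order of 0.28 at the saddle point and C2-Br8 with a bond order of 0.47. On the ring side there is O9-C5 with a bond order of 1.41.

Between the two partners, the substrate has given up charge at the transition state, and the allyl bromide has taken up charge at the saddle point.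

Now the distances. The breaking bond comes with C2-Br8 measuring 1.98 Å at the path's reactant end, set against a C2-Br8 distance of 2.49 Å at the transition state.

The forecast of 2.33 Å for C2-Br8 turned out 0.16 Å too short.

For the new bond there is an O9-C2 distance of 1.46 Å at the end of the path, and beside it an O9-C2 distance of 2.07 Å in the transition state.

The guess of 2.04 Å for O9-C2 lay 0.03 Å too short. The potential imitates ωB97M-V/def2-TZVPD.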